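The bonds to make and break, named by their atom labels, come straight off the drawing: `[CH:8]#[N+:7][O-:9].CO[C:5]1=[CH:3]C(=O)CCC1>>CO[C@@:5]12CCCC(=O)[C@@H:3]1[O:9][N:7]=[CH:8]2`. As drawn, from left to right, this step is a 1,3-dipolar cycloaddition of a nitrile oxide to an alkene. On the left stands `[CH:8]#[N+:7][O-:9]`, a nitrile oxide with one hydrogen on C8: C8 is triply bonded to N7, N7 carries the formal positive charge, and O9, bonded to N7, carries the formal negative one. Its partner `CO[C:5]1=[CH:3]C(=O)CCC1` is a six-membered ring ketone with one carbon-carbon double bond in the ring, C5-C3. C3 carries one hydrogen and is bonded to the carbonyl carbon; C5 carries a methoxy group and is bonded to a ring methylene. On the right stands `CO[C@:5]12[CH:8]=[N:7][O:9][C@H:3]1C(=O)CCC2`, a single neutral molecule in which the six-membered ketone ring shares an edge with a five-membered isoxazoline ring made of C5, C3, O9, N7 and C8. Two new bonds close that ring: C8-C5 forms, and O9-C3 forms. C5-C3 drops to a single bond. C8-N7, drawn triple on the left, is drawn double on the right. No bond is lost outright. C5 ends up with the methoxy group, C8, C3 and the ring methylene, and C3 with O9, the carbonyl carbon, C5 and its hydrogen; both are drawn as stereocentres. The geometries come from B3LYP-D3(BJ)/def2-SVP and stay the same at both levels; by reaction energy is meant the difference between the separate, relaxed molecules of the two sides; the comparison is of electronic energies in the gas phase. For this step the calculation gives a reaction energy of -28.7 kcal/mol at M06-2X/def2-TZVP and of -32.6 kcal/mol at ωB97M-V/def2-TZVP; the shift is -3.9 kcal/mol. Among the 1,539 steps counted for this class, the shift has its median at -4.3 kcal/mol; -5.1 kcal/mol to -3.3 kcal/mol holds eight of ten; this step, one of those counted, lies inside that span. On a further step of the class, take 4.3 kcal/mol off its reaction energy at M06-2X/def2-TZVP to estimate the one at ωB97M-V/def2-TZVP, give or take 1.0 kcal/mol, as far as that span reaches from the median; such a margin covers the move from one level to the other and says nothing of the error left at the second. Applied to this step, the rule turns -28.7 kcal/mol into -33.0 kcal/mol (less 4.3 kcal/mol); the value computed at ωB97M-V/def2-TZVP is -32.6 kcal/mol, 0.4 kcal/mol away, inside the margin.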